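`C[NH:8][CH2:7]C.N/[N:2]=[CH:1]/N`

How does the ethyl group of this amine end up on the nitrogen of the double bond, and how high is the climb on the way?

Start with the groups as drawn. In the amine, N8 carries a hydrogen, a methyl group and the ethyl group, whose methylene carbon is C7. In the partner, C1 carries a hydrogen and an amino group and is double-bonded to N2, and N2 carries an amino group of its own. With labels, the reaction is `C[NH:8][CH2:7]C.N/[N:2]=[CH:1]/N>>C[NH:8][C@H:1](N)[N:2](N)[CH2:7]C`. Reading across it, the new bonds N8-C1 and C7-N2 form, C7-N8 breaks, and C1-N2 drops to a single bond. At the transition state, C7, N8, C1 and N2 make a ring of four atoms.

From these structures one would expect N8 to lean onto C1 to open the path, since C1 should be the only acceptor site on offer. The forecaster reasoned that this would push charge onto N2, and that N2 would then take over C7 from N8. It argued that side-on attack at saturated C7 within a ring of four atoms would lift the barrier above those of ordinary additions. The forecaster expected the transition state to sit midway, since the transfer of C7 should be the costly event. The forecaster concluded that the path would run through one saddle in two stages of addition then transfer.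

Now to the calculation. What follows is electronic energy at B3LYP-D3(BJ)/def2-SVP in the gas phase wherever nothing else is named, with each barrier counted from the complex of the two partners. The charges are IAO charges and the bond orders are of Wiberg's kind, in the IAO basis.

The atoms to watch are N8 and C1: at 25% of the stretch of the path in which the bonds change the electronic energy at B3LYP-D3(BJ)/def2-SVP in the gas phase is 46.0 kcal/mol above the complex of the two partners, with N8-C1 at 1.80 Å (bond order 0.43), C7-N2 at 2.65 Å (0.01), C7-N8 at 1.55 Å (0.95).

Where does the transition state lie? The transition state lies at 65% of the stretch of the path in which the bonds change. At the transition state, N8-C1 is further along than C7-N2, and at the transition state, C7-N8 is less advanced than N8-C1. The blind forecast that the transition state would be central does not hold: the three forming and breaking bonds have made 63% of their change in bond order at the transition state, on average: by that measure (under 40% early, over 60% late) it is late; where it lies on the way, in per cent of the stretch, is another measure.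

How high is that saddle point? The calculation gives a barrier of 85.7 kcal/mol in electronic energy above the complex of the two partners at ωB97M-V/def2-TZVP//B3LYP-D3(BJ)/def2-SVP in the gas phase. Beside it stands a barrier of 83.6 kcal/mol in electronic energy above the complex of the two partners at B3LYP-D3(BJ)/def2-SVP in the gas phase. The blind forecast of 50.0 kcal/mol for the barrier in electronic energy above the complex of the two partners at B3LYP-D3(BJ)/def2-SVP in the gas phase came out 33.6 kcal/mol too low.

Do the bonds change together or one after the other? N8-C1 is half changed at 29% of the stretch of the path in which the bonds change, and C7-N2 is half changed at 69% of that stretch. C7-N8 is half changed at 60% of that stretch. Along the path C7-N8 lags behind N8-C1. On the sequence, the blind forecast that N8-C1 would change before C7-N2 along the path holds: along the path N8-C1 changes before C7-N2. The forecast that the path would run in two stages does not hold: the path has a single stage.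

Turn now to C7-N2 and C7-N8: at 98% of the stretch of the path in which the bonds change the electronic energy at B3LYP-D3(BJ)/def2-SVP in the gas phase is 53.2 kcal/mol above the complex of the two partners, with N8-C1 at 1.45 Å (bond order 0.97), C7-N2 at 1.90 Å (0.86), C7-N8 at 2.40 Å (0.05).

The point at 98% of that stretch is not the path's end: its energy stands 51.0 kcal/mol above the minimum at the product end of the path. The step has a reaction energy of 2.2 kcal/mol in electronic energy between the minima at the two ends of the path at B3LYP-D3(BJ)/def2-SVP in the gas phase.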